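`C[CH:1]1O[CH:3]=[CH:2][NH:5][CH:6]1N`

A methyl group sits on C1 and an amino group on C6, two neighbouring ring carbons that each also bear one hydrogen. The step as drawn is `C[CH:1]1O[CH:3]=[CH:2][NH:5][CH:6]1N>>C[C@@H:1]1O[C@@H:3]1/[CH:2]=[NH+:5]\[CH-:6]N`. What changes in this step is this: a carbon-carbon bond forms, a carbon-carbon bond breaks, a carbon-nitrogen single bond becomes a double bond and a carbon-carbon double bond becomes a single bond; the class of this step holds steps that start from one molecule, taken from a public data set and computed anew, that share one pattern of such changes with it. The class takes in which changing bonds share an atom and leaves out all else in a structure; in size the members go up to 9 non-hydrogen atoms.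

What is the starting molecule? It is a six-membered ring of four carbons, one oxygen and one nitrogen, read round as C1, the ring oxygen, C3, C2, N5, C6 and back to C1. The ring's one double bond joins C3 and C2, and N5 bears a hydrogen.

Which bonds change as drawn? C1-C3 forms, between the two carbons that flank the ring oxygen. C6-C1 breaks. C3-C2 drops to a single bond, and C2-N5 rises to a double bond.

What is new in the product? A three-membered ring now stands in place of the six-membered one, made of C1, the oxygen and C3, and both of its carbons are drawn with a defined configuration. C3 now bears an open chain that runs through C2 and N5 to C6. N5 carries a formal positive charge, and C6, with its amino group and one hydrogen, carries a formal negative charge.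

Electronic energies in the gas phase, barriers from the minimum at the reactant end of the path; both levels on geometries from B3LYP-D3(BJ)/def2-SVP.

This step's barrier is 86.1 kcal/mol at B3LYP-D3(BJ)/def2-SVP and 92.5 kcal/mol at ωB97M-V/def2-TZVP: it moves by +6.4 kcal/mol. Of its class 38 steps are computed alike: for them that move has a median of +5.1 kcal/mol, and eight of ten lie between +2.8 kcal/mol and +7.4 kcal/mol: this step lies inside that span. What to allow for on a next step of this class computed alike: 2.3 kcal/mol around the barrier at B3LYP-D3(BJ)/def2-SVP with the class's median added, as in eight of ten or more of these steps. This step itself: 86.1 kcal/mol at B3LYP-D3(BJ)/def2-SVP against 92.5 kcal/mol at ωB97M-V/def2-TZVP, 6.4 kcal/mol apart; with the median added 91.2 kcal/mol, 1.3 kcal/mol apart: within the allowance. This step is one of the 38 steps counted.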